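Look at the reactant `[CH2:2]=[CH:1]/[CH:5]=[CH:7]\[C@H:3](C)c1ccc(Cl)cc1` and ask what sits on the reacting atoms. C3 is a saturated carbon that carries four different things: a methyl group, a chlorophenyl ring, the hydrogen H3 and the chain that begins at C7. That chain runs from C7 through C5 and C1 to C2, with double bonds drawn at C7-C5 and at C1-C2. C2 is a terminal methylene carbon with nothing but hydrogens on it.

Now compare with the product `[CH3:2]/[CH:1]=[CH:5]\[CH:7]=[C:3](\C)c1ccc(Cl)cc1`. What has moved? H3-C3 breaks and H3-C2 forms, so C2 becomes part of a methyl group. C3-C7 rises to a double bond, and C5-C1 rises to a double bond. C7-C5 drops to a single bond, and C1-C2 drops to a single bond. The double bond at C3 stands next to the ring in the drawn product.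

What would you say with the structures alone in front of you? The forecaster reasoned that a hydrogen passing across a diene while the double bonds slide along is a single pericyclic event, so it expected one transition state and no intermediate. The forecaster argued that H3 is both tertiary and benzylic, so its bond to C3 should be cheap to break. It reasoned that the aryl ring would stabilise whatever character develops at C3, and that C2 would be an accessible place for the hydrogen to land. The forecaster thought the product should be the more stable side, since its new double bond would be conjugated with the ring. The forecaster concluded that the barrier should lie under that of the unsubstituted parent shift. Because the leaving bond was thought to be weak, the forecaster expected the hydrogen to depart from C3 while the bond to C2 would still be long. The forecaster judged that the transition state would nevertheless sit in the middle of the path.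

Two conventions, then we walk. For the energies, barriers are counted from the minimum at the reactant end of the path; unless something else is named they are given in electronic energy, in the gas phase, at B3LYP-D3(BJ)/def2-SVP. And by bond order is meant the Wiberg bond order in the IAO basis, by charge the IAO charge.

Where does H3 stand near the start of the stretch? In the calculation, at 7% of the stretch of the path in which the bonds change the electronic energy at B3LYP-D3(BJ)/def2-SVP in the gas phase is 13.1 kcal/mol above the minimum at the reactant end of the path, with H3-C2 at 1.99 Å (bond order 0.06), H3-C3 at 1.11 Å (0.85).

Next, keep your eye on the two distances from H3 and go to the top of the profile. There, at 52% of that stretch the energy is 30.8 kcal/mol, with H3-C2 at 1.44 Å (bond order 0.46), H3-C3 at 1.45 Å (0.45).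

How high is that, taken as the barrier? The path itself has a 30.8 kcal/mol barrier in electronic energy above the minimum at the reactant end of the path at B3LYP-D3(BJ)/def2-SVP in the gas phase, and a single-point energy on the same geometries yields a 35.8 kcal/mol barrier in electronic energy above the minimum at the reactant end of the path at ωB97M-V/def2-TZVP//B3LYP-D3(BJ)/def2-SVP in the gas phase. On the height, the blind forecast of 30.0 kcal/mol for the barrier in electronic energy above the minimum at the reactant end of the path at B3LYP-D3(BJ)/def2-SVP in the gas phase came out 0.8 kcal/mol too low, which counts as a hit.

How many stages are there? The blind forecast that the path would run in one stage holds: the path runs in one stage.

Now the place of the saddle point. The forecast that the transition state would be central holds: judged by how far the bond changes have come, the transition state is central.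

That leaves the sequence of the two bonds to H3: the forecast that H3-C3 would change before H3-C2 along the path does not hold: along the path H3-C3 and H3-C2 change together.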